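Read from the drawn structures, the step `COC[C@@H:6]1[C:2](=O)[CH:4]=[C:5]1OC>>COC/[CH:6]=[C:5](/OC)[CH:4]=[C:2]=O` carries a methoxy group on C5 and a methoxymethyl group on C6. As drawn, from left to right, this step is an electrocyclic ring opening of a cyclobutenone to a vinylketene. The reactant has a ring of four carbon atoms, joined in the sequence C2, C4, C5, C6 and back to C2. C2 is the carbonyl carbon: it bears a doubly bonded oxygen and no hydrogen, and its two ring neighbours are C4 and C6. C4 carries one hydrogen and is doubly bonded to C5, which gives the ring its one carbon-carbon double bond as drawn. C5 bears the methoxy group through its oxygen, and its three neighbours are C4, C6 and that oxygen. C6 carries one hydrogen and the methoxymethyl group, whose methylene carbon is attached to the ring there, and C6 is the one stereocentre drawn in the reactant. The methoxy group stands next to both C4 and C6, the methoxymethyl group next to both C2 and C5, and the carbonyl group next to both C4 and C6. Only one bond breaks: C2-C6, which joins the carbonyl carbon to the carbon with the methoxymethyl group. No bond between separate atoms forms, and the ring is gone in the product, an open chain. C2-C4 rises to a double bond, and C2 is then doubly bonded to both C4 and its oxygen, which makes up the ketene unit. C5-C6 rises to a double bond, and C4-C5 drops to a single bond. The chain of the product runs from the oxygen on C2 through C2, C4, C5 and C6 to the methylene carbon of the methoxymethyl group. The methoxy group stays on C5, and C4 keeps its hydrogen. C6 keeps its hydrogen and the methoxymethyl group, and it is no stereocentre in the product. C2 goes from three neighbours to two, and C6 from four to three. No hydrogen moves and no group leaves: reactant and product hold the same atoms. Energies are electronic, at B3LYP-D3(BJ)/def2-SVP in the gas phase, counted from the minimum at the reactant end of the path; how far a bond has come means the share made of its change in Wiberg bond order between the path's two ends. This step's barrier is 24.0 kcal/mol and its reaction energy +6.6 kcal/mol. The saddle point has C2-C6 at 2.19 Å (bond order 0.36). The breaking bond has come 62% of its way at the saddle point; the 632 steps of its class computed alike show a median of 59%, eight of ten between 56% and 63%: this step lies at the upper edge of that span, within a point of its end. Of these steps the half with a reaction energy of -1.5 kcal/mol or under has its saddle points at a median of 58%, the other half at 60%: in this class the bonds have come less far at the saddle points of the steps with the lower reaction energies; this step is of the half with the higher reaction energies. Beside two other classes computed alike, from the most downhill on, each with its median reaction energy and the median of how far the bonds have come at its saddle points: 118 steps of the kind a 1,3-dipolar cycloaddition of a nitrile oxide to an alkyne: -76.2 kcal/mol, 18%; 342 steps of the kind a [2+2] cycloaddition of a ketene with a carbonyl compound to a beta-lactone: -30.7 kcal/mol, 34%; this step's own class, 632 steps: -1.5 kcal/mol, 59%. A next step of this step's class has 4 points to allow for around the class's median: eight of ten or more of its steps keep within that; less far the lower that next step's reaction energy.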